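Question: the reactant `C/[C:2](=[CH:5]/N)C[C:6](=[O:8])[OH:1]` can close a three-membered carbon ring in two ways; which bonds change in each channel, how far have they come at each saddle point, and how high is each barrier?

Both channels share one reactant. It carries a carboxylic acid group at C6, joined through a methylene group to C2, and C2 is double-bonded to C5, which bears the amino group. In both channels C6-C2 forms, so a cyclopropane ring closes from C2, the methylene carbon and C6. In both, C5 takes up an oxygen atom of the acid group, and C2-C5 drops to a single bond. In both, the reacting atoms form a ring of four atoms at the transition state. The difference lies in which oxygen goes to C5.

Channel 2 reads `C/[C:2](C[C:6](=O)[OH:1])=[CH:5]/N>>C[C:2]1([CH:5](N)[OH:1])C[C:6]1=O`. Here the hydroxyl oxygen O1 is handed over: C5-O1 forms and C6-O1 breaks. The product `C[C:2]1([CH:5](N)[OH:1])C[C:6]1=O` keeps the carbonyl group on C6 as a cyclopropanone.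

Channel 1 reads `C/[C:2](C[C:6](O)=[O:8])=[CH:5]/N>>C[C@@:2]12C[C@:6]1(O)[O:8][C@@H:5]2N`. Here the carbonyl oxygen O8 binds to C5: C5-O8 forms, and C6-O8 drops to a single bond. O8 stays attached to C6, so the product `C[C@@:2]12C[C@:6]1(O)[O:8][C@@H:5]2N` holds a second ring, of four atoms, fused to the cyclopropane at C6-C2.

The open questions are these. How far have the bonds come at each saddle point? Which new bond has come further? How evenly do the bonds change? How high are the two barriers?

A word on the quantities: charges are IAO charges and bond orders are Wiberg bond orders in the IAO basis, at B3LYP-D3(BJ)/def2-SVP on the data set's geometries. For channel 2 the calculation gives that the three forming and breaking bonds have made 57% of their change in bond order on average at the transition state of channel 2. On the two new bonds, at the transition state of channel 2, C5-O1 is less advanced than C6-C2, and on the two bonds at C6, C6-C2 is further along than C6-O1 at the transition state of channel 2. The reacting atoms there show C6 with a charge of 0.43 e at the transition state of channel 2, O1 with a charge of -0.60 e and C5 with a charge of 0.17 e.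

For channel 1 the calculation gives that the two forming bonds have made 51% of their change in bond order on average at the transition state of channel 1. On its two new bonds, C6-C2 is further along than C5-O8 at the transition state of channel 1. The reacting atoms there show C6 with a charge of 0.47 e at the transition state of channel 1, O8 with a charge of -0.67 e and C5 with a charge of 0.17 e.

Now the energies, with their convention: unless something else is named, an energy here is an electronic energy at B3LYP-D3/TZVP in the gas phase, and a barrier is counted from the reactant as the data set optimised it on its own. The energies are the RGD1 data set's own, at B3LYP-D3/TZVP; the set assigned each saddle point to its reaction with a trained classifier and reports no path followed from any of them at a DFT level; bond orders and charges are ours, at B3LYP-D3(BJ)/def2-SVP on the data set's geometries. On the two barriers, the calculation finds that going from channel 1 to channel 2 raises the barrier in electronic energy at B3LYP-D3/TZVP in the gas phase (above the reactant as the data set optimised it on its own) by 6.5 kcal/mol, from 70.9 kcal/mol to 77.4 kcal/mol. The verdict of the calculation is that channel 1 is favoured over channel 2, of the channels that the data set holds from this reactant.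

What sets the two saddle points apart? As to position, the calculation finds that the transition state is central in both channels. As to how evenly the bonds change, the synchronicity at the transition state of channel 1, 0.54, is smaller than that at the transition state of channel 2, 0.81. As to the two product sides, the calculation finds that the reaction energy in electronic energy at B3LYP-D3/TZVP in the gas phase (between the molecules of the two sides, each as the data set optimised it on its own) on channel 1, 54.1 kcal/mol, is higher than that on channel 2, 46.0 kcal/mol.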